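Before anything is compared, what do the four paths have in common? All start from the same two molecules, the diene `CC(=O)O/[CH:2]=[CH:1]/[CH:3]=[CH:6]/C` and the alkene `C/[CH:4]=[CH:8]/[N+](=O)[O-]`. On the diene, C2 carries the acetoxy group and C6 a methyl group. On the alkene, C8 carries the nitro group and C4 a methyl group. In every product the drawn ring has six carbon atoms: C2, C1, C3 and C6 from the diene, C4 and C8 from the alkene. The changes along the chain are shared as well: C1-C2 drops to a single bond, C6-C3 drops to a single bond, C4-C8 drops to a single bond, and C3-C1 rises to a double bond.

What has to be settled is how the ends meet. There are two pairings. On path 3 and path 4, C6-C8 forms and C2-C4 forms. On path 1 and path 2, C6-C4 forms and C2-C8 forms. Each pairing then goes by two names: the transition state is endo on path 3 and path 1, exo on path 4 and path 2, and in all of them the reacting atoms form a ring of six atoms.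

Three things are open. How far have the new bonds come at each saddle point? How high is each barrier from the common zero? Can one path be singled out at all? One convention comes in here: bond orders are Wiberg bond orders in the IAO basis, at B3LYP-D3(BJ)/def2-SVP.

Take path 3. What has to be known is the geometry of its saddle point, and the optimised structure has lengths of 2.33 Å for C6-C8 and 2.15 Å for C2-C4 at the transition state of path 3. How much bond has that made? On average the two forming bonds stand at 35% of their change in bond order. Energy has to enter now, and the level is ωB97M-V/def2-TZVP//B3LYP-D3(BJ)/def2-SVP in the gas phase and the energies are given in electronic energy, unless something else is named; a barrier is counted from the separated molecules. What does reaching this structure take? The calculation comes to a barrier on path 3 of 16.4 kcal/mol in electronic energy above the separated molecules at ωB97M-V/def2-TZVP//B3LYP-D3(BJ)/def2-SVP in the gas phase. The product `CC(=O)O[C@H]1C=C[C@@H](C)[C@@H]([N+](=O)[O-])[C@@H]1C` stands at a reaction energy on path 3 of -45.1 kcal/mol in electronic energy between the separate, relaxed molecules of the two sides at ωB97M-V/def2-TZVP//B3LYP-D3(BJ)/def2-SVP in the gas phase.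

Path 4 has the same pairing under the name exo. What does its saddle point look like? The computed structure has lengths of 2.36 Å for C6-C8 and 2.11 Å for C2-C4 at the transition state of path 4. On average the two forming bonds stand at 36% of their change in bond order. Path 4 has a barrier on path 4 of 15.7 kcal/mol in electronic energy above the separated molecules at ωB97M-V/def2-TZVP//B3LYP-D3(BJ)/def2-SVP in the gas phase. Its product `CC(=O)O[C@@H]1C=C[C@H](C)[C@@H]([N+](=O)[O-])[C@@H]1C` stands at a reaction energy on path 4 of -48.7 kcal/mol in electronic energy between the separate, relaxed molecules of the two sides at ωB97M-V/def2-TZVP//B3LYP-D3(BJ)/def2-SVP in the gas phase.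

Now the other pairing, beginning with the endo form. The saddle point of this path shows lengths of 2.13 Å for C6-C4 and 2.37 Å for C2-C8 at the transition state of path 1. On average the two forming bonds stand at 35% of their change in bond order. Path 1 has a barrier on path 1 of 14.2 kcal/mol in electronic energy above the separated molecules at ωB97M-V/def2-TZVP//B3LYP-D3(BJ)/def2-SVP in the gas phase. Its product `CC(=O)O[C@@H]1C=C[C@H](C)[C@@H](C)[C@@H]1[N+](=O)[O-]` stands at a reaction energy on path 1 of -44.7 kcal/mol in electronic energy between the separate, relaxed molecules of the two sides at ωB97M-V/def2-TZVP//B3LYP-D3(BJ)/def2-SVP in the gas phase.

The exo form remains. Its saddle point shows lengths of 2.09 Å for C6-C4 and 2.40 Å for C2-C8 at the transition state of path 2. On average the two forming bonds stand at 35% of their change in bond order. Path 2 has a barrier on path 2 of 15.2 kcal/mol in electronic energy above the separated molecules at ωB97M-V/def2-TZVP//B3LYP-D3(BJ)/def2-SVP in the gas phase. Its product `CC(=O)O[C@H]1C=C[C@@H](C)[C@@H](C)[C@@H]1[N+](=O)[O-]` stands at a reaction energy on path 2 of -46.1 kcal/mol in electronic energy between the separate, relaxed molecules of the two sides at ωB97M-V/def2-TZVP//B3LYP-D3(BJ)/def2-SVP in the gas phase.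

All four barriers are now on the same zero. How do path 1 and path 2 stand to each other? The barrier in electronic energy above the separated molecules at ωB97M-V/def2-TZVP//B3LYP-D3(BJ)/def2-SVP in the gas phase of path 1 and that of path 2 lie 1.0 kcal/mol apart, which counts as about the same. Path 1 and path 2 lie too close to name a winner. And how does path 3 stand to path 1? From path 3 to path 1 the barrier in electronic energy above the separated molecules at ωB97M-V/def2-TZVP//B3LYP-D3(BJ)/def2-SVP in the gas phase goes down by 2.2 kcal/mol, from 16.4 kcal/mol to 14.2 kcal/mol. What of path 4? From path 4 to path 1 the barrier in electronic energy above the separated molecules at ωB97M-V/def2-TZVP//B3LYP-D3(BJ)/def2-SVP in the gas phase goes down by 1.5 kcal/mol, from 15.7 kcal/mol to 14.2 kcal/mol. Within the pairing of path 3 and path 4, the barrier in electronic energy above the separated molecules at ωB97M-V/def2-TZVP//B3LYP-D3(BJ)/def2-SVP in the gas phase on path 4, 15.7 kcal/mol, and that on path 3, 16.4 kcal/mol, are about the same. Across the series the calculation has a range of 2.2 kcal/mol between the lowest and the highest value of the barrier in electronic energy above the separated molecules at ωB97M-V/def2-TZVP//B3LYP-D3(BJ)/def2-SVP in the gas phase in the series.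

What sets the saddle points apart? One thing to ask is how evenly the two new bonds advance on each path. In rising order of the synchronicity at the transition state: path 2, 0.73, and path 1, 0.75, about the same; path 4, 0.82, and path 3, 0.83, about the same. Which new bond has come further on path 1? C6-C4 is further along than C2-C8 at the transition state of path 1. And on path 2? At the transition state of path 2, C2-C8 is less advanced than C6-C4. Where do these structures stand between the separated molecules and the products? The transition state is early in all four paths.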